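Two bonds to keep in view in `O=[N+]([O-])c1ccc([C:3]([CH2:8][CH2:2][CH:4]=[CH2:5])=[CH2:7])cc1>>O=[N+]([O-])c1ccc([C:3](=[CH2:8])[CH2:7][CH2:5][CH:4]=[CH2:2])cc1`: C5-C7 forms and C2-C8 breaks. The step drawn here, read from left to right, is a Cope rearrangement. The molecules on the two sides of this step are the same, though atoms have changed places: the step is degenerate.

Reading the left side: C3 carries the benzene ring with its nitro group, is double-bonded to C7 and singly bonded to C8. From C8 the chain runs through C2 to C4, and C4 is double-bonded to C5. On the right side C3 holds C8 by a double bond and C7 by a single one, C7 is joined to C5, and the chain ends in C4 double-bonded to C2. So C8-C3 rises to a double bond, C3-C7 drops to a single bond, C4-C2 rises to a double bond and C5-C4 drops to a single bond. The benzene ring and the nitro group are drawn alike on both sides.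

The saddle point and the minima on both sides were optimised at B3LYP-D3(BJ)/def2-SVP. Every other level below is a single point on those geometries. At the saddle point the reacting atoms C7, C3, C8, C2, C4 and C5 form a ring of six atoms, a chair: they lie roughly as in the chair form of cyclohexane, and not as in its boat form.

Open questions. How high is the barrier at the geometry's own level? What does the reaction energy come to, with the same molecule on both sides? And how far do those numbers differ at the other levels? A barrier in a paper is always a barrier at some level, so I want them written down one by one.

For these notes, the setting, unless another is named: electronic energy, B3LYP-D3(BJ)/def2-SVP, the gas phase, with a barrier measured from the reactant at its lowest located minimum. The geometry's own level comes first: the calculation has a barrier that comes to 28.5 kcal/mol above the reactant at its lowest located minimum, in electronic energy at B3LYP-D3(BJ)/def2-SVP in the gas phase. Beside it stands a 0.0 kcal/mol reaction energy between the reactant and the product, each at its lowest located minimum, in electronic energy at B3LYP-D3(BJ)/def2-SVP in the gas phase.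

Next in line is B3LYP-D3(BJ)/6-31G(d), which swaps the basis set only. On those geometries it gives a barrier that comes to 27.9 kcal/mol above the reactant at its lowest located minimum, in electronic energy at B3LYP-D3(BJ)/6-31G(d)//B3LYP-D3(BJ)/def2-SVP in the gas phase. Beside that stands a 0.0 kcal/mol reaction energy between the reactant and the product, each at its lowest located minimum, in electronic energy at B3LYP-D3(BJ)/6-31G(d)//B3LYP-D3(BJ)/def2-SVP in the gas phase. Set against B3LYP-D3(BJ)/def2-SVP, B3LYP-D3(BJ)/6-31G(d)//B3LYP-D3(BJ)/def2-SVP moves the barrier, counted from the reactant at its lowest located minimum, by 0.6 kcal/mol: the two values count as about the same; both barriers are in electronic energy in the gas phase.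

Then PBE0-D3(BJ)/def2-TZVP. On the same geometries it gives a barrier that comes to 26.7 kcal/mol above the reactant at its lowest located minimum, in electronic energy at PBE0-D3(BJ)/def2-TZVP//B3LYP-D3(BJ)/def2-SVP in the gas phase. With it comes a -0.1 kcal/mol reaction energy between the reactant and the product, each at its lowest located minimum, in electronic energy at PBE0-D3(BJ)/def2-TZVP//B3LYP-D3(BJ)/def2-SVP in the gas phase. Set against B3LYP-D3(BJ)/def2-SVP, PBE0-D3(BJ)/def2-TZVP//B3LYP-D3(BJ)/def2-SVP lowers the barrier, counted from the reactant at its lowest located minimum, by 1.8 kcal/mol; both barriers are in electronic energy in the gas phase.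

Now a pair, one basis set after the other, starting with ωB97X-D/def2-SVP. The calculation has a barrier that comes to 33.2 kcal/mol above the reactant at its lowest located minimum, in electronic energy at ωB97X-D/def2-SVP//B3LYP-D3(BJ)/def2-SVP in the gas phase. With it comes a 0.0 kcal/mol reaction energy between the reactant and the product, each at its lowest located minimum, in electronic energy at ωB97X-D/def2-SVP//B3LYP-D3(BJ)/def2-SVP in the gas phase. Set against B3LYP-D3(BJ)/def2-SVP, ωB97X-D/def2-SVP//B3LYP-D3(BJ)/def2-SVP raises the barrier, counted from the reactant at its lowest located minimum, by 4.7 kcal/mol; both barriers are in electronic energy in the gas phase.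

The second of the pair is ωB97X-D/def2-TZVP. On those geometries it gives a barrier that comes to 34.5 kcal/mol above the reactant at its lowest located minimum, in electronic energy at ωB97X-D/def2-TZVP//B3LYP-D3(BJ)/def2-SVP in the gas phase. Beside that stands a -0.1 kcal/mol reaction energy between the reactant and the product, each at its lowest located minimum, in electronic energy at ωB97X-D/def2-TZVP//B3LYP-D3(BJ)/def2-SVP in the gas phase. Set against B3LYP-D3(BJ)/def2-SVP, ωB97X-D/def2-TZVP//B3LYP-D3(BJ)/def2-SVP raises the barrier, counted from the reactant at its lowest located minimum, by 6.0 kcal/mol; both barriers are in electronic energy in the gas phase.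

The list closes with ωB97M-V/def2-TZVP. Here the calculation has a barrier that comes to 36.2 kcal/mol above the reactant at its lowest located minimum, in electronic energy at ωB97M-V/def2-TZVP//B3LYP-D3(BJ)/def2-SVP in the gas phase. With it comes a -0.1 kcal/mol reaction energy between the reactant and the product, each at its lowest located minimum, in electronic energy at ωB97M-V/def2-TZVP//B3LYP-D3(BJ)/def2-SVP in the gas phase. Set against B3LYP-D3(BJ)/def2-SVP, ωB97M-V/def2-TZVP//B3LYP-D3(BJ)/def2-SVP raises the barrier, counted from the reactant at its lowest located minimum, by 7.7 kcal/mol; both barriers are in electronic energy in the gas phase.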